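Which bonds have to be made and broken, you ask, when you read `O=[C:7]=[CH:6]/[CH:5]=[CH:1]\[CH:9]=[CH:8]/C(F)(F)F>>O=[C:7]1[CH:6]=[CH:5][CH:1]=[CH:9][C@@H:8]1C(F)(F)F`? The step drawn here, read from left to right, is a six-electron ring closure of a dienylketene to a cyclohexa-2,4-dienone. Take the new bond at once: C7-C8 forms, and on this drawing you find no bond that breaks. What is the molecule on the left? It is an open chain of carbon atoms with an oxygen at one end: the oxygen is double-bonded to C7, C7 is double-bonded to C6, C6 is single-bonded to C5, C5 is double-bonded to C1, C1 is single-bonded to C9, and C9 is double-bonded to C8. And on the right? You have a ring of six carbon atoms, closed by the new bond, and C7 is now a ring ketone carbon. What else changes in the drawing? C7-C6 drops to a single bond, C5-C1 drops to a single bond, and C9-C8 drops to a single bond. C6-C5 rises to a double bond, and C1-C9 rises to a double bond. What sits at the two reacting atoms? C7 bears the oxygen and no hydrogen. C8 bears one hydrogen and the trifluoromethyl group, and the product is drawn with a defined configuration at C8. Both levels are run on one set of geometries, from B3LYP-D3(BJ)/def2-SVP; by reaction energy is meant the difference between the minima at the two ends of the path; all energies are electronic energies in the gas phase. The reaction energy of this step is -28.3 kcal/mol at B3LYP-D3(BJ)/def2-SVP, -25.2 kcal/mol at B3LYP-D3(BJ)/def2-TZVP: a shift of +3.1 kcal/mol. Over 67 counted steps of this class, the shift has a median of +2.7 kcal/mol, eight of ten from +2.2 kcal/mol to +3.1 kcal/mol; this step, one of those counted, lies at the upper end of that span. For a further step of this class, the estimate of the reaction energy at B3LYP-D3(BJ)/def2-TZVP is the value at B3LYP-D3(BJ)/def2-SVP plus 2.7 kcal/mol, give or take 0.5 kcal/mol, as far as that span reaches from the median; the margin tells how well the one level can stand in for the other in this class, not how accurate either is. This step by the rule: -28.3 kcal/mol plus 2.7 kcal/mol comes to -25.6 kcal/mol, where B3LYP-D3(BJ)/def2-TZVP gives -25.2 kcal/mol; the difference, 0.4 kcal/mol, is inside the margin.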